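I read the drawn step: `c1(C)c(c(C)c[c:8]c1N(C(OCC)=O)C[CH:1]=[CH2:2])O[C@H](C1NCCN=1)C>>[c:8]12c(N(C(=O)OCC)C[CH:1][CH2:2]1)c(c(c(C)c2)O[C@H](C1NCCN=1)C)C`. C8 is a ring carbon bearing the unpaired electron. It sits next to the ring carbon that carries the nitrogen. That nitrogen bears an ethyl carbamate and the allyl group. The other neighbour of its ring carbon carries a methyl group. C2 is the terminal methylene of the allyl group, and C1 is its inner carbon. What happens here is a closure of a six-membered ring by an aryl radical on an allyl group. C2-C8 forms. C2-C1 drops to a single bond. In the product the unpaired electron sits on C1.

What should this cost? The forecaster reasoned that a very reactive aryl radical should add readily to a terminal alkene. It thought the tether would add a cost. The forecaster argued that closing the ring would press the carbamate against the ring methyl group. One would expect a barrier above that of an untethered addition. The forecaster expected the tether to hold the partners close, so the forming bond should be slightly shorter than in an untethered addition.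

Now the geometry. I begin with the double bond: the calculation yields C2-C1 measuring 1.32 Å at the reactant end of the path. Against that stands C2-C1 at 1.34 Å at the saddle, with C2-C8 of length 2.32 Å at the transition state. The guess of 2.30 Å for C2-C8 came out 0.02 Å too short. On the other side I read C2-C8 at 1.51 Å at the path's product end, with C2-C1 of length 1.49 Å at the product end.

How high is the climb? Gas-phase electronic energy is meant, counted from the starting minimum. Both geometries and energies were computed with OrbMol v2 (a neural network potential). I find a 5.1 kcal/mol barrier. The blind guess of 8.0 kcal/mol for the barrier was 2.9 kcal/mol too high. Where does the step land? Next comes a -39.7 kcal/mol reaction energy, from one end of the path to the other. The path was traced from one starting conformer. The potential approximates ωB97M-V in def2-TZVPD.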